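What does it take to shift the methoxy group from one carbon to the other in `C[O:4][CH:6](C)/[N:3]=[CH:5]/N>>C[O:4][CH:5](N)/[N:3]=[CH:6]/C`, and how high is the barrier of that shift?

C5-O4 has to be made and C6-O4 has to be broken. In this step a carbon-oxygen bond forms, a carbon-oxygen bond breaks, a carbon-nitrogen single bond becomes a double bond and a carbon-nitrogen double bond becomes a single bond; the steps of its class, steps that start from one molecule, taken from a public data set and computed anew, all share this pattern of bonds between the same elements. For the class it counts which bonds change and which of them share an atom, nothing else in the molecule; no member has more than 9 non-hydrogen atoms.

The reactant is a single open-chain molecule in which N3 stands between two carbons. C6 is the saturated one: it bears a hydrogen, a methyl group and the methoxy oxygen O4, and it is joined to N3 by a single bond. C5 is joined to N3 by the double bond, and it bears a hydrogen and an amino group. O4 is bonded to C6 and to its own methyl group, and C5 is reached from C6 only through N3. At the saddle point, C5, N3, C6 and O4 form a ring of four atoms. C5-O4 is the new bond in the product, where C5 bears the hydrogen, the amino group and the methoxy group. C5-N3 drops to a single bond. C6-N3 rises to a double bond, which leaves C6 with its hydrogen and its methyl group.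

One level throughout, B3LYP-D3(BJ)/def2-SVP, gas phase, geometries and harmonic frequencies included; in this class one molecule passes through the saddle point; each barrier is taken from the minimum at the reactant end of the path. No vibration is ever at rest; what all of them keep at absolute zero is the zero-point energy, and its change enters the barrier. This step's barrier goes from 48.6 kcal/mol in electronic energy to 45.9 kcal/mol with zero-point energy: by -2.7 kcal/mol. 66 steps counted for the class: a median correction of -2.2 kcal/mol, four in five between -2.8 kcal/mol and -1.3 kcal/mol; this step's correction lies inside that range. On a further step of the class take 2.2 kcal/mol off the electronic barrier and keep a margin of 0.9 kcal/mol: that held in at least four of five counted steps. On this step the rule predicts 46.4 kcal/mol, the calculation finds 45.9 kcal/mol, 0.5 kcal/mol away, inside the margin.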